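`Cl[C:7]#[N+:8][N-:6]c1ccccc1.c1coc([C:1]#[N:9])n1`

Chlorine on C7, a phenyl ring on N6, an oxazole ring on C1: that is what you meet at the reacting atoms in `Cl[C:7]#[N+:8][N-:6]c1ccccc1.c1coc([C:1]#[N:9])n1>>Cl[c:7]1[n:8][n:6](-c2ccccc2)[c:1](-c2ncco2)[n:9]1`. As drawn, from left to right, this step is a 1,3-dipolar cycloaddition of a nitrile imine to a nitrile.

Take the molecule with the chlorine, `Cl[C:7]#[N+:8][N-:6]c1ccccc1`. Its chain runs C7, N8, N6: a triple bond joins C7 to N8, N8 bears a formal positive charge, and N6 bears a formal negative one. What about its partner, `[N:9]#[C:1]c1ncco1`? Its ring has five members, among them one oxygen and one nitrogen, and C1 is bonded to the ring carbon between those two atoms. C1 is triple-bonded to N9, which has no other neighbour: this is the cyano group.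

What stands on the right? One molecule, `Cl[c:7]1[n:9][c:1](-c2ncco2)[n:6](-c2ccccc2)[n:8]1`, and you can count its new ring: C7, N8, N6, C1, N9, five atoms, three of them nitrogen. Which bonds are new? Two of them: C7-N9 forms, joining the carbon end of the chain to the nitrogen of the cyano group, and N6-C1 forms, joining the nitrogen end of the chain to the cyano carbon. And which bonds are gone? No pair of atoms comes apart. The triple bonds between C7 and N8 and between C1 and N9 have no counterpart on the right, where each of these pairs is a bond of the ring. The product as drawn carries no formal charges. C7 stands between N8 and N9, and C1 between N6 and N9.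

All energies are electronic energies in the gas phase; reaction energies are differences between the separate, relaxed molecules of the two sides; both levels are run on one set of geometries, from B3LYP-D3(BJ)/def2-SVP. This step's reaction energy is -86.5 kcal/mol at B3LYP-D3(BJ)/def2-SVP and -91.2 kcal/mol at ωB97M-V/def2-TZVP: the reaction energy shifts by -4.7 kcal/mol. Within the class, over 63 counted steps, the same change of level shifts the reaction energy by -1.9 kcal/mol in the median, by -3.8 kcal/mol to -0.7 kcal/mol in eight of ten; among those counted, this step lies under that span. For a further step of this class, take 1.9 kcal/mol off its reaction energy at B3LYP-D3(BJ)/def2-SVP to estimate the one at ωB97M-V/def2-TZVP, with a margin of 1.9 kcal/mol (how far the span above reaches from its median); such a margin covers the move from one level to the other and says nothing of the error left at the second. This step by the rule: -86.5 kcal/mol less 1.9 kcal/mol comes to -88.4 kcal/mol; the value computed at ωB97M-V/def2-TZVP is -91.2 kcal/mol; 2.8 kcal/mol apart, outside the margin.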